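On seeing the structures the forecaster thought of the carbene carbon and its two fluorines. The step as drawn is `[F:1][C:4][F:9].CC[C:2]#[C:5]OC>>CC[C:2]1=[C:5](OC)[C@:4]1([F:1])[F:9]`. Partner A is `[F:1][C:4][F:9]`, which bears F1, C4 and F9, and partner B is `CC[C:2]#[C:5]OC`, which bears C2 and C5. As drawn, from left to right, this step is an addition of a singlet carbene to an alkyne (a cyclopropene forms). Reading the drawing, C4 carries only its two fluorines, C2 carries the ethyl group and C5 carries the methoxy group. Two bonds form, C4-C2 and C4-C5. The product is a three-membered ring, and in it a double bond joins C2 and C5 while both fluorines stay on C4.

The forecaster reasoned that the lone pairs of the fluorines would feed the empty orbital on C4 and leave a stabilized and mildly electrophilic carbene. The forecaster argued that the methoxy oxygen would push electron density from C5 toward C2, and that C2 would be the nucleophilic end of the triple bond. C5 was thought to be the end that could carry some positive character. The forecaster concluded that an electrophilic carbene should point its empty orbital at C2. The shorter of the two forming bonds at the transition state was therefore expected to be C4-C2, and C4-C5 was expected to be the longer. The forecaster assumed that the stabilized carbene would make the barrier harder to cross, and that the oxygen would ease it compared with a plain alkyne. It judged that an addition that releases energy would have an early transition state, with the partners still well apart and the carbene hardly changed.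

Now for the energies, where unless something else is named, an energy here is an electronic energy at ωB97X-D/def2-SVP on geometries from B3LYP-D3(BJ)/def2-SVP in the gas phase, and a barrier is counted from the complex of the two partners. The calculation gives a barrier of 6.9 kcal/mol in electronic energy above the complex of the two partners at ωB97X-D/def2-SVP//B3LYP-D3(BJ)/def2-SVP in the gas phase. The blind forecast of 9.0 kcal/mol for the barrier in electronic energy above the complex of the two partners at ωB97X-D/def2-SVP//B3LYP-D3(BJ)/def2-SVP in the gas phase lies 2.1 kcal/mol over the calculated value. Across the whole step the computed figure is a reaction energy of -62.1 kcal/mol in electronic energy between the minima at the two ends of the path at ωB97X-D/def2-SVP//B3LYP-D3(BJ)/def2-SVP in the gas phase. The path runs in one stage.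

Next comes the geometry of the crossing point. The optimised structure has C4-C2 measuring 2.50 Å at the transition state. The forecast of 2.10 Å for C4-C2 is 0.40 Å shorter than the calculated value. For scale, the product has C4-C2 measuring 1.46 Å at the product end of the path. The other new bond shows C4-C5 measuring 2.06 Å at the transition state. The forecast of 2.50 Å for C4-C5 is 0.44 Å longer than the calculated value. In the product the same bond stands as C4-C5 measuring 1.44 Å at the product end of the path.

What about the orbitals and the charge between the partners? By bond order is meant the Wiberg bond order in the IAO basis, by charge the IAO charge, at B3LYP-D3(BJ)/def2-SVP. On the alkyne side the calculation places the HOMO of partner B at -6.2 eV at B3LYP-D3(BJ)/def2-SVP, and on the carbene side it places the LUMO of partner A at -2.4 eV at B3LYP-D3(BJ)/def2-SVP. Setting the two pairings side by side, the gap from the HOMO of partner B to the LUMO of partner A at B3LYP-D3(BJ)/def2-SVP, 3.8 eV, is smaller than the gap from the HOMO of partner A to the LUMO of partner B at B3LYP-D3(BJ)/def2-SVP, 9.7 eV. Partner B has given up 0.16 e of charge at the transition state, and partner A has taken up 0.16 e of charge at the transition state.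

How far have the bonds come? The structure carries a bond order of 0.27 for C4-C2 at the transition state and a bond order of 0.32 for C4-C5. Between the alkyne carbons stands a bond order of 2.34 for C2-C5. On the carbene carbon, the fluorines show a bond order of 1.06 for F1-C4 and a bond order of 1.05 for C4-F9. Put as progress, C4-C2 has covered 24% of the way to its product bond order, and C4-C5 has covered 30% of the way to its product bond order. On average the two forming bonds stand at 27% of their change in bond order. The blind forecast that the transition state would be early holds: this is an early transition state. On the same geometries the more reliable ωB97M-V/def2-TZVP gives this step a reaction energy of -55.2 kcal/mol.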